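Which of the four paths by which `Cl/[CH:1]=[CH:8]/[CH:5]=[CH2:2]` and `Fc1c(F)c(F)c(C[CH:3]=[O:9])c(F)c1F` can join into a ring has the lowest barrier?

The answer starts from the atoms. The diene carries chlorine on C1, C8 and C5 stand in the middle of its chain, and C2 is its methylene end. The aldehyde offers its carbonyl carbon C3 and its oxygen O9, and C3 is joined to a methylene group that bears the pentafluorophenyl ring. Each end of the diene has to bond to one end of the carbonyl group, and there are two ways to pair them. In the meta pairing, as in `Cl/[CH:1]=[CH:8]/[CH:5]=[CH2:2].Fc1c(F)c(F)c(C[CH:3]=[O:9])c(F)c1F>>Fc1c(F)c(F)c(C[C@@H:3]2[CH2:2][CH:5]=[CH:8][C@@H:1](Cl)[O:9]2)c(F)c1F`, C2-C3 and C1-O9 form, and the chlorine ends up on a carbon bonded to the ring oxygen. In the ortho pairing, as in `Cl/[CH:1]=[CH:8]/[CH:5]=[CH2:2].Fc1c(F)c(F)c(C[CH:3]=[O:9])c(F)c1F>>Fc1c(F)c(F)c(C[C@@H:3]2[C@@H:1](Cl)[CH:8]=[CH:5][CH2:2][O:9]2)c(F)c1F`, C1-C3 and C2-O9 form, and the carbon with the chlorine ends up bonded to C3.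

Both pairings give a six-membered ring of C1, C2, C3, C5, C8 and O9, in which C5-C8 rises to a double bond, C2-C5 and C8-C1 each drop to a single bond, and C3-O9 drops to a single bond. Each pairing then splits by name into an exo and an endo path, with the same bonds made and the opposite configuration at C1 in the drawn product. That makes four paths: exo meta, exo ortho, endo meta and endo ortho. All four have a ring of six reacting atoms at the transition state.

For the progress of each bond, bond orders are Wiberg bond orders in the IAO basis, at B3LYP-D3(BJ)/def2-SVP. How far have the new bonds come on each path, and what barrier does each path show?

Start with the exo meta path. The optimised structure has 2.02 Å for C2-C3 and 2.06 Å for C1-O9 at the transition state of the exo meta path, along with a synchronicity of 0.77 at the transition state of the exo meta path. On average the two forming bonds stand at 40% of their change in bond order at the transition state of the exo meta path.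

Turning to the exo ortho path, the calculation finds 2.15 Å for C1-C3 and 1.96 Å for C2-O9 at the transition state of the exo ortho path, along with a synchronicity of 0.99 at the transition state of the exo ortho path. On average the two forming bonds stand at 41% of their change in bond order at the transition state of the exo ortho path.

The endo meta path brings 1.96 Å for C2-C3 and 2.11 Å for C1-O9 at the transition state of the endo meta path, and with them a synchronicity of 0.69 at the transition state of the endo meta path. On average the two forming bonds stand at 40% of their change in bond order at the transition state of the endo meta path.

The endo ortho path has 2.07 Å for C1-C3 and 1.97 Å for C2-O9 at the transition state of the endo ortho path, and with them a synchronicity of 0.94 at the transition state of the endo ortho path. On average the two forming bonds stand at 44% of their change in bond order at the transition state of the endo ortho path.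

Now the heights of the four transition states. Energies are given in electronic energy at ωB97M-V/def2-TZVP//B3LYP-D3(BJ)/def2-SVP in the gas phase and a barrier is counted from the separated molecules, unless something else is named. In rising order of the barrier in electronic energy above the separated molecules at ωB97M-V/def2-TZVP//B3LYP-D3(BJ)/def2-SVP in the gas phase: the endo meta path, 22.6 kcal/mol; the endo ortho path, 24.1 kcal/mol, and the exo meta path, 24.3 kcal/mol, about the same; the exo ortho path, 26.7 kcal/mol.

Within the endo pair, the barrier in electronic energy above the separated molecules at ωB97M-V/def2-TZVP//B3LYP-D3(BJ)/def2-SVP in the gas phase of the endo meta path lies 1.5 kcal/mol below that of the endo ortho path. Of these two, the endo meta path is favoured over the endo ortho path, of the paths computed. Within the meta pair, the barrier in electronic energy above the separated molecules at ωB97M-V/def2-TZVP//B3LYP-D3(BJ)/def2-SVP in the gas phase of the exo meta path lies 1.7 kcal/mol above that of the endo meta path. Across the change of both name and pairing, the barrier in electronic energy above the separated molecules at ωB97M-V/def2-TZVP//B3LYP-D3(BJ)/def2-SVP in the gas phase of the exo ortho path lies 4.1 kcal/mol above that of the endo meta path.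

Where along the path do the transition states stand? The transition state of the endo meta path is early, while the transition state of the exo meta path is central. The transition state of the endo ortho path is central, and the transition state of the exo ortho path is central.

Which new bond has come further on the two meta paths and on the exo ortho path? At the transition state of the endo meta path, C1-O9 is less advanced than C2-C3. On the exo side of the meta pairing, C2-C3 is further along than C1-O9 at the transition state of the exo meta path. On the exo side of the ortho pairing, C1-C3 and C2-O9 are about equally far along at the transition state of the exo ortho path.

Last come the products of the four paths. In rising order of the reaction energy in electronic energy between the separate, relaxed molecules of the two sides at ωB97M-V/def2-TZVP//B3LYP-D3(BJ)/def2-SVP in the gas phase: the exo meta path, -34.2 kcal/mol; the endo meta path, -31.4 kcal/mol; the exo ortho path, -29.6 kcal/mol; the endo ortho path, -27.3 kcal/mol. Does the reaction energy go along with the barrier here?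

Among the four paths, in three of the five pairs that differ in both, the lower barrier in electronic energy above the separated molecules at ωB97M-V/def2-TZVP//B3LYP-D3(BJ)/def2-SVP in the gas phase goes with the lower reaction energy between the separate, relaxed molecules of the two sides, in the other two with the higher: the two do not go one way together.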